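The tert-butyl member is `O=c1o[cH:7][cH:6][cH:1][c:4]1C(F)(F)F.CC(C)(C)[C:2]#[CH:9]>>CC(C)(C)[C:2]1=[CH:9][C@H:7]2OC(=O)[C@:4]1(C(F)(F)F)[CH:1]=[CH:6]2`, and the 2-pyridyl member is `O=c1o[cH:7][cH:6][cH:1][c:4]1C(F)(F)F.c1ccc([C:2]#[CH:9])nc1>>O=C1O[C@@H:7]2[CH:6]=[CH:1][C@@:4]1(C(F)(F)F)[C:2](c1ccccn1)=[CH:9]2`. The pair shown is made of two reactions of a single class: from left to right as drawn, a Diels-Alder reaction of a 2-pyrone with an alkyne each time.

Where the tert-butyl member has a tert-butyl group on C2, the 2-pyridyl member has a 2-pyridyl group, attached through the ring carbon next to the ring nitrogen. The left-hand side of each reaction holds two molecules. One, common to both members, is a pyrone with a trifluoromethyl group on C4, the ring carbon bonded to the carbonyl carbon; C7 is the ring carbon bonded to the ring oxygen. The other is a terminal alkyne, with hydrogen on C9. The right-hand side of each reaction is one molecule with a bridged bicyclic skeleton, whose carbocycle has six ring atoms and whose lactone bridge consists of the carbonyl carbon and the ring oxygen of the pyrone.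

Two bonds are present on the right-hand side and absent on the left-hand side: C4-C2 and C7-C9. No bond between labelled atoms is gone: C4-C1 drops to a single bond, C6-C7 drops to a single bond, C1-C6 rises to a double bond, and C2-C9, a triple bond on the left-hand side, drops to a double bond.

The changed group sits directly on an atom whose bonds change. On the left-hand side, its carrier C2 is the alkyne carbon bonded to C9. On the right-hand side, C2 is an alkene carbon of the carbocycle, bonded to C9 and to C4, the quaternary carbon bearing the trifluoromethyl group.

The four reaction energies are computed at B3LYP-D3(BJ)/def2-SVP for the gas phase; reaction energies are ranked with their signs, the more negative being the lower, and not ranked at 1.0 kcal/mol or less apart; the same structures, optimised at B3LYP-D3(BJ)/def2-SVP, are used for both kinds of energy, and the harmonic frequencies come from that level; one definition serves both members: right-hand side less left-hand side, taken between the separate, relaxed molecules of the two sides; each free energy is that of ideal gases at 1 atm and 298.15 K; where two molecules become one, the free motion of two is traded for vibration in one, and the entropy so lost puts the reaction energy in free energy above the electronic one. The tert-butyl member's reaction energy in electronic energy amounts to -31.2 kcal/mol, the 2-pyridyl member's to -35.5 kcal/mol: the 2-pyridyl member is lower in reaction energy by 4.3 kcal/mol. The reaction energies in free energy are -12.0 kcal/mol (the tert-butyl member) and -17.2 kcal/mol (the 2-pyridyl member); the 2-pyridyl member's reaction energy is the lower of the two, by 5.2 kcal/mol. The difference, the 2-pyridyl member's reaction energy less the tert-butyl member's, is what a formal exchange would cost or give: the 2-pyridyl member's reaction forwards together with the tert-butyl member's backwards. On going from electronic energy to free energy the reaction energy of the tert-butyl member shifts by +19.2 kcal/mol, the one of the 2-pyridyl member by +18.3 kcal/mol; the difference was -4.3 kcal/mol and becomes -5.2 kcal/mol: a change of 0.9 kcal/mol. Within the class (533 counted pairs from 315 reactions), this change of the kind of energy shifts a reaction energy by 17.9 kcal/mol and the difference within a pair by 0.6 kcal/mol, median sizes; in eight pairs out of ten the difference changes by at most 1.9 kcal/mol; ranking is possible in electronic energy for 414 pairs: in free energy the ranking comes out the same in 359, opposite in 2, too close to call in 53; this pair is part of that count. For a pair of the class that was not counted, estimate the difference in free energy by the one in electronic energy; eight times out of ten the two lie within 1.9 kcal/mol; the ranking is kept in 359 of 414 ranked pairs; for a single reaction energy the median shift is 17.9 kcal/mol, two times the difference's 0.6 kcal/mol or more; what is measured is the change of the kind of energy, not the error of the harmonic treatment. Carried over unchanged, this pair's difference would be off by 0.9 kcal/mol, within the 1.9 kcal/mol allowed; the 2-pyridyl member stays the lower member, in electronic energy and in free energy.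

How often such an estimate holds was counted on some computed cases of the class; for further cases it may hold less often.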